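Read from `C[C:3]#[CH:6].C[Si](C)(C)C[S:8][OH:4]>>C[Si](C)(C)C[S@:8]([C:3](C)=[CH2:6])=[O:4]`, two bonds have to be made, C6-H4 and C3-S8, and one has to be broken, O4-H4. As drawn, from left to right, this step is a syn addition of a sulfenic acid to an alkyne over five centres, giving the vinyl sulfoxide. The alkyne is propyne, `[CH:6]#[C:3]C`: C3 is the inner carbon and carries the methyl group, while C6 is the terminal carbon and carries one hydrogen. The other molecule, `C[Si](C)(C)C[S:8][OH:4]`, has a sulfur atom, S8, with two neighbours: O4 and the methylene carbon of a trimethylsilylmethyl group. H4 is the hydrogen on O4. In this step H4 passes from O4 to C6, S8 bonds to C3, and C6-C3 drops to a double bond. In the product, `[CH2:6]=[C:3](C)[S@:8](=[O:4])C[Si](C)(C)C`, C6 is a methylene end bearing two hydrogens, C3 bears the sulfur, and S8 is a stereocentre as drawn, with O4 doubly bonded to it. On geometries from B3LYP-D3(BJ)/def2-SVP throughout: electronic energies in the gas phase, with barriers from the separated molecules. The barrier of this step: 13.4 kcal/mol at B3LYP/def2-SVP; 6.6 kcal/mol at B3LYP-D3(BJ)/def2-SVP; the move, -6.8 kcal/mol. The median move among 338 steps of its class computed alike is -6.4 kcal/mol; the middle eight tenths reach from -9.1 kcal/mol to -5.1 kcal/mol: this step lies inside that span. For a next step of this class computed alike, add the class's median to its barrier at B3LYP/def2-SVP and allow 2.7 kcal/mol either way for the barrier at B3LYP-D3(BJ)/def2-SVP: among the steps counted the allowance covered eight of ten or more. The bare distance between this step's two barriers is 6.8 kcal/mol; adding the median gives 7.0 kcal/mol and leaves 0.4 kcal/mol: within the allowance. The 338 steps counted include this step.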